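`CC(=O)/[CH:6]=[N+:2](/C)[O-:5].[CH:3]#[CH:7]>>CC(=O)[C@@H:6]1[N:2](C)[O:5][CH:7]=[CH:3]1`

`C=C/[CH:6]=[N+:2](/C)[O-:5].[CH:3]#[CH:7]>>C=C[C@@H:6]1[N:2](C)[O:5][CH:7]=[CH:3]1`

The two reactions shown share their class: either one, taken from left to right as drawn, is a 1,3-dipolar cycloaddition of a nitrone to an alkyne.

Swap the acetyl group on C6 for a vinyl group and the acetyl member becomes the vinyl member; nothing else in the drawings differs. On the left-hand side of each reaction stand two molecules: the nitrone, with a C6-N2 double bond, a positive charge on N2 and a negative charge on O5, and the alkyne, with C3 and C7 joined by a triple bond. On the right-hand side stands one molecule, a five-membered ring running C6, N2, O5, C7, C3. Two bonds form: C6-C3 and O5-C7. C6-N2 drops to a single bond, C3-C7 is drawn as a double bond on the right, and the charges on N2 and O5 are gone. The changed group sits directly on C6, an atom whose bonds change, on both sides: on the left at the carbon end of the C6-N2 double bond, on the right on the ring carbon between N2 and C3.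

Only the medium changes; the reaction energies stay electronic and at B3LYP-D3(BJ)/def2-SVP; the structures of reactants and products were optimised once, in the gas phase, and both media use them; lower means more negative or less positive, and a lower member is named only where the two differ by more than 1.0 kcal/mol; a reaction energy is, for both members, the difference between the separate, relaxed molecules of the two sides, left-hand side subtracted from right-hand side.

Taken in the gas phase, the reaction energy is -48.0 kcal/mol in the acetyl member's case and -43.7 kcal/mol in the vinyl member's; the two differ by 4.3 kcal/mol, with the acetyl member the lower.

In a conductor-like polarizable continuum model of acetonitrile, -42.9 kcal/mol is computed as the reaction energy of the acetyl member, -37.8 kcal/mol as that of the vinyl member; the acetyl member's reaction energy is the lower of the two, by 5.1 kcal/mol.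

Subtracting the acetyl member's reaction energy from the vinyl member's gives the energy of a formal exchange: the vinyl member's reaction forwards, the acetyl member's backwards.

On going from the gas phase to the conductor-like model of acetonitrile the reaction energy of the acetyl member shifts by +5.1 kcal/mol, the one of the vinyl member by +5.9 kcal/mol: the difference goes from +4.3 kcal/mol to +5.1 kcal/mol, a change of 0.8 kcal/mol.

In this class, where 482 pairs of 461 reactions are counted, one reaction energy shifts by 5.3 kcal/mol and a pair's difference by 0.4 kcal/mol (median sizes); in eight pairs out of ten the difference changes by 0.9 kcal/mol at most; of 315 pairs with a lower member in the gas phase, that member is still the lower in the conductor-like model of acetonitrile in 285, the other one in none, and the call is too close in 30; this pair was itself counted for the class.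

On a further pair from this class, estimate the difference in the conductor-like model of acetonitrile by the one in the gas phase; eight times out of ten the two lie within 0.9 kcal/mol; the ranking is kept in 285 of 315 ranked pairs; a difference changes by 0.4 kcal/mol in the median, a reaction energy on its own shifts by 5.3 kcal/mol: at least twice as much; the 0.9 kcal/mol reflects how the differences scatter, not how accurate the continuum model is.

Carried over unchanged, this pair's difference would be off by 0.8 kcal/mol, within the 0.9 kcal/mol allowed; the acetyl member stays the lower member, in the gas phase and in the conductor-like model of acetonitrile.

How often such an estimate holds was counted on some computed cases of the class; for further cases it may hold less often.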